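Question: for the addition of `N#C[C:6]#[C:8]C#N` to `CS[c:5]1[cH:1][cH:9][cH:3]o1`, which gives `CS[C@]12C=C[C@H](O1)C(C#N)=C2C#N`, how does the computed barrier differ from one level of theory to another when the geometries stay the same?

Answer. Two bonds have to be made: C5-C6 forms and C3-C8 forms. No bond of the starting molecules is broken outright. Read with its labels, the reaction is `CS[c:5]1o[cH:3][cH:9][cH:1]1.N#C[C:6]#[C:8]C#N>>CS[C@@:5]12O[C@@H:3]([CH:9]=[CH:1]1)[C:8](C#N)=[C:6]2C#N`. C5 is the ring carbon of the five-membered ring that carries the methylthio group and stands next to the ring oxygen; C3 is the carbon on the other side of that oxygen. C6 and C8 are the two carbons of the triple bond, and each of them carries a cyano group. Within the ring carbons the drawn bonds change as well: C5-C1 drops to a single bond, C9-C3 drops to a single bond, and C1-C9 rises to a double bond. In the product the link C6-C8 is drawn as a double bond, and the oxygen bridges C5 and C3. At the saddle point the reacting atoms form a ring of six atoms.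

The saddle point and the minima on both sides were optimised at B3LYP-D3(BJ)/def2-SVP. Each of the other levels enters as a single point on those geometries. How high is the barrier, and by how much does the number differ at each of the other levels?

The convention comes before any energy: what follows is electronic energy at B3LYP-D3(BJ)/def2-SVP in the gas phase wherever nothing else is named, with each barrier counted from the separated molecules.

The shifts are taken one level at a time, starting with the two levels that share the smaller Pople basis set. According to the calculation, in electronic energy in the gas phase, the change from B3LYP-D3(BJ)/def2-SVP to B3LYP/6-31G(d)//B3LYP-D3(BJ)/def2-SVP raises the barrier, counted from the separated molecules, by 8.8 kcal/mol (this shift includes the effect of dropping the dispersion correction). With the dispersion term kept, in electronic energy in the gas phase, the change from B3LYP-D3(BJ)/def2-SVP to B3LYP-D3(BJ)/6-31G(d)//B3LYP-D3(BJ)/def2-SVP moves the barrier, counted from the separated molecules, by 0.8 kcal/mol, which counts as about the same. For the next level in the series, in electronic energy in the gas phase, the change from B3LYP-D3(BJ)/def2-SVP to M06-2X/def2-TZVP//B3LYP-D3(BJ)/def2-SVP raises the barrier, counted from the separated molecules, by 4.4 kcal/mol. Then, in electronic energy in the gas phase, the change from B3LYP-D3(BJ)/def2-SVP to PBE0-D3(BJ)/def2-TZVP//B3LYP-D3(BJ)/def2-SVP lowers the barrier, counted from the separated molecules, by 1.8 kcal/mol. For the remaining level, in electronic energy in the gas phase, the change from B3LYP-D3(BJ)/def2-SVP to ωB97X-D/def2-SVP//B3LYP-D3(BJ)/def2-SVP raises the barrier, counted from the separated molecules, by 3.2 kcal/mol.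

Now the barriers themselves: on the geometries optimised at B3LYP-D3(BJ)/def2-SVP, the saddle point's and those of the minima on both sides, the barrier in electronic energy above the separated molecules in the gas phase comes to 9.8 kcal/mol at B3LYP-D3(BJ)/def2-SVP, 18.6 kcal/mol at B3LYP/6-31G(d), 9.0 kcal/mol at B3LYP-D3(BJ)/6-31G(d), 14.2 kcal/mol at M06-2X/def2-TZVP, 8.0 kcal/mol at PBE0-D3(BJ)/def2-TZVP and 13.0 kcal/mol at ωB97X-D/def2-SVP.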